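I start with the drawings. The tert-butyl member is `CC(C)(C)[C:9]1([C:3](=O)[N-:5][Br:4])CCC1>>CC(C)(C)[C:9]1([N:5]=[C:3]=O)CCC1.[Br-:4]`. The 4-pyridyl member is `c1cc([C:9]2([C:3](=[O:1])[N-:5][Br:4])CCC2)ccn1>>c1cc([C:9]2([N:5]=[C:3]=[O:1])CCC2)ccn1.[Br-:4]`. Each molecule has a four-membered carbon ring. C9 sits in that ring and also holds the carbonyl carbon C3. C3 is bonded to N5, and N5 carries Br4 and the formal negative charge. Three bonds change as drawn: C9-N5 forms, C9-C3 breaks, N5-Br4 breaks. C3-N5 rises to a double bond. Bromide leaves.

One thing differs: the group on C9, tert-butyl in one member and 4-pyridyl in the other. That group stands directly on a reacting atom, the carbon that swaps C3 for N5. I have two questions. What does the swap do to the barrier? What happens at the bonds around C9?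

The barrier comes now, and I fix the convention for it: energies are given in electronic energy at ωB97M-V/def2-TZVP//B3LYP-D3(BJ)/ma-def2-SVP (with p functions on hydrogen) in a conductor-like polarizable continuum model of water and a barrier is counted from the reactant at its lowest located minimum, unless something else is named; the geometries were optimised in that medium too. Going across the pair, from the 4-pyridyl member to the tert-butyl member the barrier in electronic energy above the reactant at its lowest located minimum at ωB97M-V/def2-TZVP//B3LYP-D3(BJ)/ma-def2-SVP (with p functions on hydrogen) in a conductor-like polarizable continuum model of water goes down by 2.3 kcal/mol, from 20.0 kcal/mol to 17.7 kcal/mol.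

Now I look at each saddle point in turn. The 4-pyridyl structure has lengths of 2.19 Å for C9-N5 and 1.83 Å for C9-C3 and 2.51 Å for N5-Br4 at the transition state of the 4-pyridyl member. The tert-butyl structure has lengths of 2.19 Å for C9-N5 and 1.79 Å for C9-C3 and 2.52 Å for N5-Br4 at the transition state of the tert-butyl member. I take the bond leaving the changed carbon now, and I set the two side by side: C9-C3 at the transition state of the 4-pyridyl member, 1.83 Å, is longer than that bond at the transition state of the tert-butyl member, 1.79 Å.

I move on to C9-N5, then N5-Br4, and to how far each bond has come. One note on the measure: the bond orders are of Wiberg's kind, in the IAO basis, at B3LYP-D3(BJ)/ma-def2-SVP (with p functions on hydrogen). Comparing the members, the two members are about the same in the C9-N5 distance, the N5-Br4 distance, the mean share of their change in bond order that the three forming and breaking bonds have made and the synchronicity, all at the transition state.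

Within each member, which bond has come furthest? I take the 4-pyridyl member here: at the transition state of the 4-pyridyl member, C9-C3 is less advanced than N5-Br4. Its remaining pair matters too: at the transition state of the 4-pyridyl member, C9-N5 is less advanced than C9-C3. I turn to the tert-butyl member: at the transition state of the tert-butyl member, N5-Br4 is further along than C9-N5. I check its other pair as well: N5-Br4 is further along than C9-C3 at the transition state of the tert-butyl member.

Where do these saddle points stand on the path? In the calculation, the transition state is central in both members.

Where does the step end? The reaction energy in electronic energy between the separate, relaxed molecules of the two sides at ωB97M-V/def2-TZVP//B3LYP-D3(BJ)/ma-def2-SVP (with p functions on hydrogen) in a conductor-like polarizable continuum model of water for the 4-pyridyl member, -37.0 kcal/mol, is higher than that for the tert-butyl member, -43.6 kcal/mol.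

And what about the barriers from the method used for the geometries? The barrier in electronic energy above the reactant at its lowest located minimum at B3LYP-D3(BJ)/ma-def2-SVP (with p functions on hydrogen) in a conductor-like polarizable continuum model of water for the tert-butyl member, 13.0 kcal/mol, is lower than that for the 4-pyridyl member, 14.8 kcal/mol.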